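What does it cost to close this ring? The structures have to come before any answer, and the step as drawn is `O=S(=O)(Nc1ccccn1)c1ccc(/N=N/c2cc(Cl)c(OC[CH:9]=[CH2:1])[c:6]c2)cc1>>O=S(=O)(Nc1ccccn1)c1ccc(/N=N/c2cc(Cl)c3[c:6](c2)[CH2:1][CH:9]CO3)cc1`.

In kind, the step is an attack of an aryl radical on an allyl group that closes a six-membered ring.

What can be read off the drawing? In the reactant, C6 is a ring carbon that bears the radical centre and carries no hydrogen. One of its neighbours in the ring holds the ether oxygen, and the next ring carbon beyond that one holds the chlorine. From the oxygen, the chain runs through a methylene group to C9 and on to the terminal carbon C1. One bond forms, C1-C6, and no bond breaks as drawn. C1-C9 becomes single, and in the product the radical centre stands on C9.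

A careful reader needs geometry next. How far apart are C1 and C6 at the saddle, and how long is C1-C9 there? The calculation places C1-C6 at 2.31 Å in the transition state and C1-C9 at 1.34 Å in the transition state. Those lengths mean little without references, so what are they? The drawn double bond comes with C1-C9 of length 1.32 Å at the start of the path. The two single bonds on the right of the drawing stand at C1-C6 at 1.51 Å at the product end and C1-C9 at 1.48 Å at the path's end.

Only now can the question of cost be asked properly. For the energies, gas-phase electronic energy is meant, measured from the minimum on the reactant side. The source of both energies and geometries is OrbMol v2, which is a neural network potential. Closing the ring costs a 7.9 kcal/mol barrier. And where does the step finish? The calculation assigns it a reaction energy of -37.5 kcal/mol, between the minima at either end. The barrier is that of one initial conformer. The potential was built to copy ωB97M-V with def2-TZVPD.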